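`[H]/[N:4]=[CH:5]/[O:1][CH2:7][CH:9]=[O:8]`

Notes to self on a pair that differs in one group. Both reactants have the same chain: an imine nitrogen N4 double-bonded to C5, C5 joined to the oxygen O1, O1 to the methylene C7, and C7 to the carbonyl carbon C9 with its oxygen O8. The hydrogen member is `[H]/[N:4]=[CH:5]/[O:1][CH2:7][CH:9]=[O:8]`, the amino member `[H]/[N:4]=[CH:5]/[O:1][CH2:7][C:9](N)=[O:8]`. The varied group sits directly on C9, an atom that takes on a new bond.

What the drawn structures demand in the hydrogen member: N4-C9 forms, C7-O8 forms and closes the three-membered ring, and O1-C7 breaks. The reacting atoms make a ring of six at the transition state. The product is `O=CN[C@H]1CO1`, and for the amino member `N[C@]1(NC=O)CO1`.

The forecaster reasoned that the events at C9 would govern the barrier. It expected the aldehyde carbon to be an open and willing target for the nitrogen. The forecaster argued that the amino lone pair is shared with the carbonyl, which should make C9 a poorer target for attack. It also expected that making this carbon tetrahedral would cost the amide its stabilisation. The forecaster thought that a more nucleophilic O8 might help, but that this help would come after the hard part. The hydrogen member should therefore cross more easily, by a clear gap.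

Convention for the energies: unless something else is named, an energy here is an electronic energy at ωB97M-V/def2-TZVP on geometries from B3LYP-D3(BJ)/def2-SVP in the gas phase, and a barrier is counted from the minimum at the reactant end of the path. On the order of the two, the blind forecast that the hydrogen member would have the lower barrier holds: the barrier in electronic energy above the minimum at the reactant end of the path at ωB97M-V/def2-TZVP//B3LYP-D3(BJ)/def2-SVP in the gas phase for the amino member, 59.9 kcal/mol, is higher than that for the hydrogen member, 45.4 kcal/mol. The calculation gives the effect of the swap directly: the barrier in electronic energy above the minimum at the reactant end of the path at ωB97M-V/def2-TZVP//B3LYP-D3(BJ)/def2-SVP in the gas phase of the amino member lies 14.5 kcal/mol above that of the hydrogen member. On the size, the blind forecast of 5.0 kcal/mol for the gap by which the hydrogen member would lie below the other, both barriers taken in electronic energy above the minimum at the reactant end of the path at ωB97M-V/def2-TZVP//B3LYP-D3(BJ)/def2-SVP in the gas phase, came out 9.5 kcal/mol too small.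

Now the transition states, starting with the bond to C9. The calculation finds that N4-C9 at the transition state of the hydrogen member, 1.55 Å, and C9-N4 at the transition state of the amino member, 1.56 Å, are about the same. For the ring-closing bond, C7-O8 at the transition state of the hydrogen member, 2.07 Å, and O8-C7 at the transition state of the amino member, 2.05 Å, are about the same. For the bond that breaks, O1-C7 at the transition state of the hydrogen member, 1.97 Å, and C7-O1 at the transition state of the amino member, 1.97 Å, are about the same.

Next, how far the bonds have come; by bond order is meant the Wiberg bond order in the IAO basis, at B3LYP-D3(BJ)/def2-SVP. In the calculation, at the transition state of the hydrogen member, N4-C9 is further along than C7-O8, and at the transition state of the hydrogen member, O1-C7 is further along than C7-O8. For the other member, C9-N4 is further along than O8-C7 at the transition state of the amino member, and C7-O1 is further along than O8-C7 at the transition state of the amino member. Averaged over the three bonds, the mean share of their change in bond order that the three forming and breaking bonds have made at the transition state of the hydrogen member, 58%, and that at the transition state of the amino member, 58%, are about the same. On evenness, the synchronicity at the transition state of the hydrogen member, 0.83, and that at the transition state of the amino member, 0.83, are about the same. By the calculation, the transition state is central in both members.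

What remains is where each step ends, and the calculation gives that the reaction energy in electronic energy between the minima at the two ends of the path at ωB97M-V/def2-TZVP//B3LYP-D3(BJ)/def2-SVP in the gas phase for the hydrogen member, 4.4 kcal/mol, is lower than that for the amino member, 21.4 kcal/mol.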